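How far along its path does the saddle point of this step lie, and does the step go with the others of its class?

Let us take it slowly and begin with the drawing: `CCCC[C:8]#[CH:1].C[BH:6]C>>CCCC[C:8](=[CH2:1])[B:6](C)C`. On the left stand two molecules, the alkyne `[CH:1]#[C:8]CCCC` and the borane `C[BH:6]C`. Look at what each reacting atom carries. C8 is the inner carbon of the triple bond, and it bears an unbranched butyl chain, whose methylene group stands right next to it. C1 is the end carbon of that triple bond, and it bears a single hydrogen. B6 bears two methyl groups and the hydrogen H6, and those three are all the neighbours it has on the left.

As drawn, from left to right, this step is a hydroboration of an alkyne by a free monomeric borane, boron and hydrogen adding to one side over four centres.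

Now read the right-hand side against the left, atom by atom. In the product `[CH2:1]=[C:8](CCCC)[B:6](C)C` the boron is attached to C8, and the former H6 is attached to C1. Two bonds form in this step, C8-B6 and C1-H6, and one breaks, B6-H6. The link between C8 and C1 is drawn triple on the left and double on the right. Everything else stays where it was: the two methyl groups remain on B6, the butyl chain remains on C8, and the hydrogen that C1 already carried remains on C1. The end carbon C1 now stands as a methylene group with two hydrogens, the former H6 being one of them. The inner carbon C8 bears the chain and the boron, and B6 again has three neighbours, two methyl carbons and C8.

So the drawing tells you which bonds to watch on the way from left to right. C8-B6 and C1-H6 are absent on the left and present on the right, and B6-H6 is present on the left and absent on the right. Your question is how much of each of these changes has happened at the saddle point, and where that places this step among its relatives. For that, the path was followed from the saddle point down to both ends.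

At B3LYP-D3(BJ)/def2-SVP in the gas phase: electronic energies, counted from the complex of the two partners; a bond's progress is the share made of its change in Wiberg bond order between the path's two ends. The step has a barrier of 5.5 kcal/mol and a reaction energy of -45.4 kcal/mol. The saddle point has C8-B6 at 1.78 Å (bond order 0.54), C1-H6 at 1.81 Å (bond order 0.14) and B6-H6 at 1.25 Å (bond order 0.74). There the three forming and breaking bonds have come 29% of their way on the mean; in its class, 92 steps computed alike, the median is 28% and eight of ten lie between 21% and 34%: this step lies inside that span. Halved at the median of their reaction energies, -48.9 kcal/mol, these steps show a median of 26% at the saddle points of the more downhill half and of 29% in the other half: 3 points apart, the more downhill half the less far along, but step by step the tie is weak (a correlation of +0.27 between reaction energy and progress; under +0.50): in this class the two halves do not part clearly; this step is of the less downhill half. Beside two other classes computed alike, from the most downhill on, each with its median reaction energy and the median of how far the bonds have come at its saddle points: this step's class, 92 steps: -48.9 kcal/mol, 28%; a [2+2] cycloaddition of a ketene with an alkene to a cyclobutanone, 53 steps: -28.4 kcal/mol, 41%; a [2,3]-sigmatropic rearrangement of a propargylic sulfenate to an allenyl sulfoxide, 78 steps: +4.1 kcal/mol, 50%. Within 7 points of the median of this step's class: there lie eight of ten or more of its steps, and so much a next step of the class has to allow for. At the more reliable ωB97M-V/def2-TZVP the median reaction energy for the [2,3]-sigmatropic rearrangement of a propargylic sulfenate to an allenyl sulfoxide would be about -4 kcal/mol in place of +4.1 kcal/mol, so over half of the steps counted for it are downhill, not uphill.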